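The diene `[CH2:1]=[CH:4][C:7](=[CH2:3])Cl` carries a chlorine atom on C7, one of its two inner carbons; C7 is joined to the methylene end C3 and to C4, which in turn bears the methylene end C1. The partner `CO[C:6]1=[CH:5]CCC1=O` is a five-membered ring ketone whose ring double bond runs between C5 and C6. C6 bears the methoxy group and is joined to the carbonyl carbon, while C5 bears one hydrogen. In the step, C1-C5 forms and C3-C6 forms, C4-C7 rises to a double bond, C1-C4, C3-C7 and C5-C6 drop to single bonds, and the product `CO[C@@:6]12[CH2:3][C:7](Cl)=[CH:4][CH2:1][C@@H:5]1CCC2=O` holds a new six-membered ring joined to the old ring along C5 and C6. The reacting atoms form a ring of six atoms at the saddle point, in the endo shape.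

The forecaster reasoned that the chlorine would neither help nor hamper the diene to any great extent. It reasoned that the carbonyl group should make the ring double bond a willing partner, but that the methoxy group on the same carbon should push electron density back and blunt that help. The forecaster argued that turning C6 into a quaternary carbon should cost extra energy, so the barrier was expected to lie somewhat above that of a plain diene and enone pair. For the reaction energy the forecaster expected a large release from trading two pi bonds for two sigma bonds. That release should be trimmed by the new fused ring system, by the quaternary carbon, and by the lost conjugation of carbonyl group and ring double bond.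

For the energies, the level is ωB97M-V/def2-TZVP//B3LYP-D3(BJ)/def2-SVP in the gas phase and the energies are given in electronic energy, unless something else is named; a barrier is counted from the separated molecules. The calculation gives the saddle point a barrier in electronic energy above the separated molecules at ωB97M-V/def2-TZVP//B3LYP-D3(BJ)/def2-SVP in the gas phase that comes to 20.1 kcal/mol. On the height of the climb, the blind forecast of 25.0 kcal/mol for the barrier in electronic energy above the separated molecules at ωB97M-V/def2-TZVP//B3LYP-D3(BJ)/def2-SVP in the gas phase lies 4.9 kcal/mol over the calculated value. The product side closes with a reaction energy in electronic energy between the separate, relaxed molecules of the two sides at ωB97M-V/def2-TZVP//B3LYP-D3(BJ)/def2-SVP in the gas phase that comes to -40.5 kcal/mol. The blind forecast of -32.0 kcal/mol for the reaction energy in electronic energy between the separate, relaxed molecules of the two sides at ωB97M-V/def2-TZVP//B3LYP-D3(BJ)/def2-SVP in the gas phase lies 8.5 kcal/mol over the calculated value.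

The starting point of the count can be moved. The two partners form a complex, and from that zero the same saddle point has a barrier in electronic energy above the complex of the two partners at ωB97M-V/def2-TZVP//B3LYP-D3(BJ)/def2-SVP in the gas phase that comes to 23.1 kcal/mol. At the level of the geometry itself, counted from the complex of the two partners the barrier in electronic energy at B3LYP-D3(BJ)/def2-SVP in the gas phase is 6.5 kcal/mol higher than counted from the separated molecules. One caution: in a basis of this size each partner borrows the other's basis functions once the two are close, which lowers the complex and the transition state by a few kcal/mol against the separated molecules (basis-set superposition).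

Next the level of theory is varied on fixed geometries: the barrier in electronic energy above the separated molecules in the gas phase, always with the saddle point and the minima on both sides as optimised at B3LYP-D3(BJ)/def2-SVP, comes to 10.7 kcal/mol at B3LYP-D3(BJ)/def2-SVP, 22.8 kcal/mol at B3LYP/6-31G(d), 16.6 kcal/mol at M06-2X/6-311+G(d,p), 9.4 kcal/mol at PBE0-D3(BJ)/def2-SVP and 20.1 kcal/mol at ωB97M-V/def2-TZVP. Against the geometry's own level, going from B3LYP-D3(BJ)/def2-SVP to B3LYP/6-31G(d)//B3LYP-D3(BJ)/def2-SVP, in electronic energy in the gas phase, raises the barrier, counted from the separated molecules, by 12.0 kcal/mol. Likewise, going from B3LYP-D3(BJ)/def2-SVP to M06-2X/6-311+G(d,p)//B3LYP-D3(BJ)/def2-SVP, in electronic energy in the gas phase, raises the barrier, counted from the separated molecules, by 5.9 kcal/mol, whereas going from B3LYP-D3(BJ)/def2-SVP to PBE0-D3(BJ)/def2-SVP//B3LYP-D3(BJ)/def2-SVP, in electronic energy in the gas phase, lowers the barrier, counted from the separated molecules, by 1.4 kcal/mol. The medium comes as the final variable. For toluene, going from the gas phase to a conductor-like polarizable continuum model of toluene at B3LYP-D3(BJ)/def2-SVP, in electronic energy, raises the barrier, counted from the separated molecules, by 1.4 kcal/mol, and going from the gas phase to the SMD (solvation model based on density) continuum model of toluene at B3LYP-D3(BJ)/def2-SVP, in electronic energy, raises the barrier, counted from the separated molecules, by 1.6 kcal/mol. For acetonitrile, going from the gas phase to a conductor-like polarizable continuum model of acetonitrile at B3LYP-D3(BJ)/def2-SVP, in electronic energy, raises the barrier, counted from the separated molecules, by 2.7 kcal/mol, and going from the gas phase to the SMD (solvation model based on density) continuum model of acetonitrile at B3LYP-D3(BJ)/def2-SVP, in electronic energy, raises the barrier, counted from the separated molecules, by 2.4 kcal/mol.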